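Going by `C[c:1]1[n:6][n:5][cH:9][n:7][n:2]1.CC[C:10](C)=[CH2:8]>>CC[C@@:10]1(C)[C@@H:9]2[N:5]=[N:6][C@@:1](C)([N:2]=[N:7]2)[CH2:8]1`, two bonds have to be made, C1-C8 and C9-C10, and no bond has to be broken outright. The rest of the work is a reshuffling of bonds already there. The ring partner is a tetrazine: a six-membered ring of four nitrogens and two carbons, with a methyl group on C1 and a hydrogen on C9. C1 and C9 stand opposite each other across that ring, with N6 and N5 along one side and N2 and N7 along the other. The other partner is an alkene with a methylene end, C8, and a carbon, C10, that carries a methyl and an ethyl group. The drawn product pairs them off in one way: C8 bonds to the methyl-bearing C1, and C10 bonds to the hydrogen-bearing C9. The double bond C8-C10 drops to a single bond. Inside the ring, C1-N2, C1-N6, N5-C9 and N7-C9 each drop to a single bond, while N2-N7 and N6-N5 each rise to a double bond. Nothing leaves in this step: every atom of both partners is still there in the product, nitrogens included. C1 ends with four single bonds, to its methyl carbon, N2, N6 and C8. C9 also ends with four, to its hydrogen, N5, N7 and C10. C10 now has four carbon neighbours, and C8 keeps its two hydrogens between C1 and C10. The product is a cage with C1 and C9 as bridgeheads, joined by three two-atom bridges: N5 and N6, N2 and N7, C8 and C10. As drawn, it holds three six-membered rings. How high is the pass for making both new carbon-carbon bonds in the same step?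

Energies are electronic, at B3LYP-D3(BJ)/def2-SVP; the barrier is counted from the complex of the two partners; each number in a solvent rests on single points at the gas-phase geometries and is set against the gas phase; 0.5 kcal/mol or less counts as about the same. For this step the calculation finds a barrier of 16.1 kcal/mol in the gas phase. For acetonitrile, the conductor-like model lowers the barrier by 2.1 kcal/mol; SMD lowers it by 1.2 kcal/mol. For toluene, the conductor-like model lowers the barrier by 1.1 kcal/mol; SMD raises it by 0.4 kcal/mol: the second counts as about the same as in the gas phase. In the conductor-like model the barrier comes out 1.0 kcal/mol lower in acetonitrile than in toluene. Charges are IAO charges. The labelled atoms are, as drawn, the ring carbons C1 and C9, the four ring nitrogens N2, N5, N6 and N7, and the alkene carbons C8 and C10; at them C1-C8 and C9-C10 form, C8-C10 drops to a single bond, C1-N2, C1-N6, N5-C9 and N7-C9 drop to single bonds, and N2-N7 and N6-N5 rise to double bonds. The labelled atoms bear about as much charge, whatever its sign, at the transition state as at the reactant end of the path. Of every 100 steps computed alike whose labelled atoms bear about as much charge, signs aside, at the transition state, acetonitrile in the conductor-like model lowers the barrier in 51, leaves it about the same in 33 and raises it in 16: this step is one of the 51 with the lower barrier; in SMD acetonitrile lowers this step's barrier.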